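`CC(C)/[CH:3]=[S+:6]/[O-:5].C=CC[CH:1]=[CH2:9]`

C3-C1 and O5-C9 are the two bonds that have to be made in `CC(C)/[CH:3]=[S+:6]/[O-:5].C=CC[CH:1]=[CH2:9]>>C=CC[C@H:1]1[C@H:3](C(C)C)[S:6][O:5][CH2:9]1`, and the drawing marks none as broken. The step drawn here, read from left to right, is a 1,3-dipolar cycloaddition of a sulfine (a thiocarbonyl oxide) to an alkene. This sulfine has two forms, and this step starts from the one with the larger group on carbon across from the oxygen; its barrier and reaction energy count from that form alone.

The sulfine `CC(C)/[CH:3]=[S+:6]/[O-:5]` holds a chain of three atoms: C3, S6 and O5. C3 carries one hydrogen and the isopropyl group and is joined to S6 by a double bond; S6 bears the positive formal charge, and O5, at the other end of the chain, bears the negative one. The alkene `C=CC[CH:1]=[CH2:9]` has two double bonds, and in the drawing one of them reacts: the one between C1 and C9. C9 is a methylene end, and C1 carries one hydrogen and the allyl group, whose double bond stands unchanged in `C=CC[C@@H:1]1[CH2:9][O:5][S:6][C@H:3]1C(C)C`. In that drawn product, C3-S6 drops to a single bond, and C1-C9 drops to a single bond. S6 stays bonded to both C3 and O5, so the new bonds are made at the two ends of the chain and at the two carbons of the alkene. C3 is joined to C1, C1 to C9, C9 to O5, O5 to S6 and S6 to C3, so a ring of five atoms closes. The isopropyl group stays on C3, and the oxygen O5 stands between S6 and C9 in that ring. S6 and O5 carry no formal charge in the drawn product. The transition state of this step is exo, and its reacting atoms form a ring of five atoms.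

The setting, unless another is named: electronic energy, B3LYP-D3(BJ)/def2-SVP, the gas phase, with a barrier measured from the complex of the two partners. Charges are IAO charges and bond orders are Wiberg bond orders in the IAO basis. The path runs in one stage. Along the path, the pairs of atoms to watch are C3 with C1 and O5 with C9. 25% into the stretch of the path in which the bonds change, the electronic energy at B3LYP-D3(BJ)/def2-SVP in the gas phase stands at 11.0 kcal/mol above the complex of the two partners; C3-C1 is 2.48 Å long (bond order 0.14), O5-C9 is 2.38 Å long (0.14).

Where does the transition state lie? 48% of the stretch of the path in which the bonds change lies before the transition state. How high is the barrier? The calculation gives a 14.9 kcal/mol barrier at B3LYP-D3(BJ)/def2-SVP in the gas phase, in electronic energy, above the complex of the two partners. Beside it stands a 23.7 kcal/mol barrier at ωB97M-V/def2-TZVP//B3LYP-D3(BJ)/def2-SVP in the gas phase, in electronic energy, above the complex of the two partners. How far have the two forming bonds come at the transition state? The two forming bonds have made 36% of their change in bond order at the transition state, on average: by that measure (under 40% early, over 60% late) it is early; where it lies on the way, in per cent of the stretch, is another measure.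

For C3-C1 and O5-C9, 49% into the stretch of the path in which the bonds change, the electronic energy at B3LYP-D3(BJ)/def2-SVP in the gas phase stands at 14.9 kcal/mol above the complex of the two partners; C3-C1 is 2.21 Å long (bond order 0.40), O5-C9 is 2.13 Å long (0.36). The point at 49% of that stretch is not the path's end: its energy stands 54.6 kcal/mol above the minimum at the product end of the path. The step carries a -39.7 kcal/mol reaction energy at B3LYP-D3(BJ)/def2-SVP in the gas phase, in electronic energy, between the minima at the two ends of the path. The def2-SVP basis is too small for the bonds of oxidised sulfur. This step's reaction energy is better taken from ωB97M-V/def2-TZVP, which on the same geometries gives -32.9 kcal/mol.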